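Student: How high is the barrier when these two molecules join in one step, and which of the two new bonds has come further at the saddle point?

Here is the problem as it is set. The reaction is `C[C:8](N)=[O:9].[H]/N=[N:5]\[CH2:7]C>>[H]/N=[N:5]\[C@:8](C)(N)[O:9][CH2:7]C`. Wanted are the barrier and a statement on which of the forming bonds N5-C8 and C7-O9 has changed further at the transition state. On the convention: what follows is electronic energy at B3LYP-D3/TZVP in the gas phase wherever nothing else is named, with each barrier counted from the separate reactants, each as the data set optimised it on its own. The energies are the RGD1 data set's own, at B3LYP-D3/TZVP; the set assigned the saddle point to this reaction with a trained classifier and reports no path followed from it at a DFT level; bond orders and charges are ours, at B3LYP-D3(BJ)/def2-SVP on the data set's geometries.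

Begin with the structures. One reactant, `C[C:8](N)=[O:9]`, has a carbon C8 that bears a methyl group and an amino group and is doubly bonded to O9. The other reactant, `[H]/N=[N:5]\[CH2:7]C`, has a nitrogen-nitrogen double bond, and its nitrogen N5 carries the ethyl group through the methylene carbon C7. The product `[H]/N=[N:5]\[C@:8](C)(N)[O:9][CH2:7]C` is one molecule. In it C8 has four single bonds, to methyl, amino, N5 and O9, and O9 carries the ethyl group.

Setting the two sides next to each other gives the bonds. N5-C8 forms. C7-O9 forms. C7-N5 breaks. C8-O9 drops to a single bond. The four reacting atoms N5, C8, O9 and C7 make a ring of four atoms at the transition state.

What would one expect for the height? The forecaster reasoned that a saturated carbon handed over within so small a ring would be poorly bonded to both of its partners. It reasoned that the carbon-oxygen double bond should be given up before the new bonds could repay it. The forecaster thought that the amino group would make C8 a reluctant target and O9 a weak attacker on a saturated carbon, but was mistaken about the effect on O9, which donation from the amino group makes more nucleophilic. It thought that N5 should be a weak attacker too, and that nothing would stabilise the saddle point. A costly step was therefore expected.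

For this step the calculation gives a barrier of 62.9 kcal/mol in electronic energy at B3LYP-D3/TZVP in the gas phase (above the separate reactants, each as the data set optimised it on its own). On the height, the blind forecast of 58.0 kcal/mol for the barrier in electronic energy at B3LYP-D3/TZVP in the gas phase (above the separate reactants, each as the data set optimised it on its own) came out 4.9 kcal/mol too low. Between the two sides the calculation gives a reaction energy of 11.7 kcal/mol in electronic energy at B3LYP-D3/TZVP in the gas phase (between the molecules of the two sides, each as the data set optimised it on its own). For the back reaction it gives a reverse barrier of 51.1 kcal/mol in electronic energy at B3LYP-D3/TZVP in the gas phase (above the product as the data set optimised it on its own).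

Now the geometry. The forecaster expected the attack of nitrogen on C8 to be advanced at the saddle point. It pictured the ethyl carbon roughly equally distant from the nitrogen and the oxygen.

The saddle point of the calculation shows lengths of 1.62 Å for N5-C8 and 2.18 Å for C7-O9 and 2.17 Å for C7-N5 at the transition state. On the nitrogen-carbon distance, the forecast of 1.80 Å for N5-C8 came out 0.18 Å too long. On the carbon-oxygen distance, the forecast of 2.05 Å for C7-O9 came out 0.13 Å too short, which counts as a hit.

How far has each bond come? A word on terms: by bond order is meant the Wiberg bond order in the IAO basis, by charge the IAO charge, at B3LYP-D3(BJ)/def2-SVP on the data set's geometries. The calculation finds N5-C8 with a bond order of 0.71 at the transition state and C7-O9 with a bond order of 0.36. The breaking bond appears as C7-N5 with a bond order of 0.38, and the former double bond as C8-O9 with a bond order of 1.18. As shares of the whole change, N5-C8 has made 77% of its change in bond order, and C7-O9 has made 38% of its change in bond order. For the breaking bond, C7-N5 has made 63% of its change in bond order. On the two new bonds: at the transition state, N5-C8 is further along than C7-O9.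

The answer: a barrier of 62.9 kcal/mol in electronic energy at B3LYP-D3/TZVP in the gas phase (above the separate reactants, each as the data set optimised it on its own); N5-C8 further along than C7-O9 at the transition state.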